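Read as drawn, `CO[C:3](=[CH2:9])[O:8][CH2:7][C:2]#[C:1]C(C)(C)C>>CO[C:3]([CH2:9][C:1](C(C)(C)C)=[C:2]=[CH2:7])=[O:8]` carries a methoxy group, the methylene carbon C9 and the oxygen O8 on C3. O8 is joined to the methylene carbon C7, which stands on the alkyne carbon C2, and the other alkyne carbon, C1, bears the tert-butyl group. As drawn, from left to right, this step is a propargyl Claisen-type [3,3]-sigmatropic rearrangement to an allene. The new bond C9-C1 forms and O8-C7 breaks. C3-O8 rises to a double bond, C9-C3 drops to a single bond, C1-C2 drops from a triple to a double bond, and C7-C2 gains double-bond character, leaving C2 as the central carbon of the allene. At the transition state the reacting atoms C9, C3, O8, C7, C2 and C1 form a ring of six atoms.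

From these structures one would expect the methoxy group on C3 to enrich the enol ether and to favour positive character at C3, which should lower the barrier. The forecaster thought that the tert-butyl group on C1 would add a cost of its own at the carbon receiving the new bond. The forecaster judged the alkyne a poorer partner than an alkene, and it reasoned that the forming allene would raise the barrier. For the overall energy, the forecaster expected ester formation to pay strongly, and it reasoned that the allene would take some of that back. The step should therefore run downhill.

Unless something else is named, barriers are counted from the reactant at its lowest located minimum and given in electronic energy, in the gas phase, at ωB97M-V/def2-TZVP//B3LYP-D3(BJ)/def2-SVP. The climb to the saddle point is a barrier that comes to 26.0 kcal/mol above the reactant at its lowest located minimum, in electronic energy at ωB97M-V/def2-TZVP//B3LYP-D3(BJ)/def2-SVP in the gas phase. The blind forecast of 27.0 kcal/mol for the barrier in electronic energy above the reactant at its lowest located minimum at ωB97M-V/def2-TZVP//B3LYP-D3(BJ)/def2-SVP in the gas phase came out 1.0 kcal/mol too high, which counts as a hit.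

Other kinds of energy describe the same saddle point. Zero-point energy comes in next, giving a barrier that comes to 24.3 kcal/mol above the reactant at its lowest located minimum, in electronic energy with zero-point energy at ωB97M-V/def2-TZVP//B3LYP-D3(BJ)/def2-SVP in the gas phase. Enthalpy follows with a barrier that comes to 24.1 kcal/mol above the reactant at its lowest located minimum, in enthalpy at ωB97M-V/def2-TZVP//B3LYP-D3(BJ)/def2-SVP in the gas phase. The harmonic treatment of free energy yields a barrier that comes to 26.0 kcal/mol above the reactant at its lowest located minimum, in free energy (harmonic, 1 atm) at ωB97M-V/def2-TZVP//B3LYP-D3(BJ)/def2-SVP in the gas phase. The treatment of the low modes after Grimme yields a barrier that comes to 25.0 kcal/mol above the reactant at its lowest located minimum, in free energy (low modes after Grimme, 1 atm) at ωB97M-V/def2-TZVP//B3LYP-D3(BJ)/def2-SVP in the gas phase. The standard state of a free energy for a dissolved species is the reference concentration to which that species is referred, in place of the reference pressure used for a gas. On that footing the harmonic treatment shows a barrier that comes to 26.0 kcal/mol above the reactant at its lowest located minimum, in free energy (harmonic, 1 M) at ωB97M-V/def2-TZVP//B3LYP-D3(BJ)/def2-SVP in the gas phase. The low-mode treatment then shows a barrier that comes to 25.0 kcal/mol above the reactant at its lowest located minimum, in free energy (low modes after Grimme, 1 M) at ωB97M-V/def2-TZVP//B3LYP-D3(BJ)/def2-SVP in the gas phase.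

The count can also start at the minimum at the reactant end of the path, a zero of its own, and from there the step has a barrier that comes to 22.5 kcal/mol above the minimum at the reactant end of the path, in electronic energy at ωB97M-V/def2-TZVP//B3LYP-D3(BJ)/def2-SVP in the gas phase.

The step ends with a reaction energy of -37.2 kcal/mol between the reactant and the product, each at its lowest located minimum, in electronic energy at ωB97M-V/def2-TZVP//B3LYP-D3(BJ)/def2-SVP in the gas phase. The blind forecast of -22.0 kcal/mol for the reaction energy in electronic energy between the reactant and the product, each at its lowest located minimum at ωB97M-V/def2-TZVP//B3LYP-D3(BJ)/def2-SVP in the gas phase came out 15.2 kcal/mol too high. The path has a reaction energy of -39.3 kcal/mol between the minima at the two ends of the path, in electronic energy at ωB97M-V/def2-TZVP//B3LYP-D3(BJ)/def2-SVP in the gas phase. The same path shows a reaction energy of -40.9 kcal/mol between the minima at the two ends of the path, in electronic energy at B3LYP-D3(BJ)/def2-SVP in the gas phase.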